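`[H]/N=[CH:4]\[NH:1][C:7](O)=[C:3](C)C`

Bonds to make and break here: C3-C4 has to be made and N1-C4 has to be broken, in `[H]/N=[CH:4]\[NH:1][C:7](O)=[C:3](C)C>>[H]/N=[CH:4]\[C:3](C)(C)/[C:7](O)=[N:1]/[H]`. What changes in this step is this: a carbon-carbon bond forms, a carbon-nitrogen bond breaks, a carbon-nitrogen single bond becomes a double bond and a carbon-carbon double bond becomes a single bond; the class of this step holds steps that start from one molecule, taken from two public data sets and computed anew, that share one pattern of such changes with it. The class takes in which changing bonds share an atom and leaves out all else in a structure; in size the members go up to 10 non-hydrogen atoms.

Notes on the drawing, for later. The reactant is one open chain. C7 carries a hydroxyl group, is bonded to N1 and is double-bonded to C3. C3 carries two methyl groups and has no hydrogen. N1 carries one hydrogen and links C7 to C4. C4 carries one hydrogen and is double-bonded to an unlabelled imine nitrogen, which has a hydrogen of its own. Note to self: C4 is the atom that changes partner. N1-C4 breaks, and C4 ends up on C3 through the new bond C3-C4. N1-C7 rises to a double bond, and C7-C3 drops to a single bond. At the saddle point the reacting atoms N1, C4, C3 and C7 form a ring of four atoms. New in the product, again one open chain: C3 now has four carbon neighbours, namely its two methyl groups, C4 and C7, while N1 is an imine nitrogen bearing one hydrogen, with C7 as its only carbon neighbour.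

Measured from the minimum at the reactant end of the path, the two barriers share one level, B3LYP-D3(BJ)/def2-SVP in the gas phase, which also gave geometries and harmonic frequencies; in this class one molecule passes through the saddle point. The zero-point energy is the vibrational energy left at absolute zero; the saddle point's share less the starting point's is added to the electronic barrier. In electronic energy the barrier is 55.2 kcal/mol, with zero-point energy 53.3 kcal/mol: this step's correction comes to -1.9 kcal/mol. 194 steps of the class are counted: their median correction is -2.3 kcal/mol, and four of five run from -3.1 kcal/mol to -1.6 kcal/mol; this step's correction lies inside that range. To estimate a further step of this class, take 2.3 kcal/mol off its electronic barrier and expect to be within 0.8 kcal/mol, as for at least four in five counted steps. Here: 55.2 kcal/mol less 2.3 kcal/mol leaves 52.9 kcal/mol, against 53.3 kcal/mol computed: 0.4 kcal/mol apart, inside the margin.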